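We write `C[C:9](C)(CN=O)[CH:6]=[O:2]>>[O+:2]#[C-:6].C[CH:9](C)CN=O` on the board and stand back. The forecaster thought at once of an aldehyde giving up carbon monoxide.

Reading the drawing ourselves, we see that C6 carries H6 and O2 and is joined to C9, and that C9 bears two methyl groups and the nitrosomethyl arm. The C9-H6 bond forms, and both the C6-H6 bond and the C9-C6 bond break. On the right of the arrow, C9 carries the former H6 in place of the formyl carbon, and C6 leaves with O2 as carbon monoxide.

The forecaster pictured H6 sliding across from C6 to C9 while the C9-C6 bond dissolved. It pictured a three-centred arrangement with the hydrogen bridging the two carbons. The forecaster reasoned that such a shift should be costly because the hydrogen would have to pass through a bridging geometry with poor overlap. It reasoned as well that carbon monoxide would gain its full stabilisation only once the carbon-carbon bond was nearly gone. The alkyl groups on C9 were expected to help a little, and the remote nitroso group should act only as a weak inductive acceptor. The forecaster guessed a figure for the barrier from all this.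

The forecaster assumed that the step would be roughly thermoneutral to mildly endothermic, so it expected a balanced transition state. It expected C9-C6 to be stretched past a normal single bond and C9-H6 to be partly formed, with H6 shared between the two carbons. The forecaster concluded that the transition state would be central.

Now we turn to the calculation, and we fix our terms on the board: what follows is electronic energy at M06-2X/def2-TZVP on geometries from B3LYP-D3(BJ)/def2-SVP in the gas phase wherever nothing else is named, with each barrier counted from the minimum at the reactant end of the path. How high is the climb? The calculation gives an 85.1 kcal/mol barrier in electronic energy above the minimum at the reactant end of the path at M06-2X/def2-TZVP//B3LYP-D3(BJ)/def2-SVP in the gas phase. The blind forecast of 74.0 kcal/mol for the barrier in electronic energy above the minimum at the reactant end of the path at M06-2X/def2-TZVP//B3LYP-D3(BJ)/def2-SVP in the gas phase came out 11.1 kcal/mol too low. For the overall step we write down a 1.2 kcal/mol reaction energy in electronic energy between the minima at the two ends of the path at M06-2X/def2-TZVP//B3LYP-D3(BJ)/def2-SVP in the gas phase. The path has a single stage.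

At the top sits a saddle point with a single imaginary frequency of 1559i cm-1, and of the stretching of the three forming and breaking bonds in the imaginary mode, C9-H6 makes up 95%.

What do the bonds look like up there? We take the link between the two carbons, the one that has to break. The optimised structure has a C9-C6 distance of 1.52 Å at the reactant end of the path and a C9-C6 distance of 2.16 Å at the transition state. The forecast of 2.05 Å for C9-C6 came out 0.11 Å too short, which counts as a hit. Now the bond that forms: we set a C9-H6 distance of 1.10 Å at the product end of the path beside a C9-H6 distance of 1.76 Å at the transition state. The forecast of 1.35 Å for C9-H6 came out 0.41 Å too short. For H6 on its old carbon we write a C6-H6 distance of 1.12 Å at the reactant end of the path and a C6-H6 distance of 1.09 Å at the transition state.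

We open a second column on the board, where by bond order is meant the Wiberg bond order in the IAO basis, by charge the IAO charge, at B3LYP-D3(BJ)/def2-SVP. The transition state carries a C9-H6 bond order of 0.06 at the transition state, a C6-H6 bond order of 0.84 and a C9-C6 bond order of 0.57. On the oxygen side we note a C6-O2 bond order of 2.12. For the migrating hydrogen we compare H6 with a charge of 0.08 e at the reactant end of the path with H6 with a charge of 0.27 e at the transition state. On the receiving carbon we put C9 with a charge of 0.00 e at the reactant end of the path beside C9 with a charge of -0.08 e at the transition state.

How far has each bond come? C9-H6 has covered 6% of the way to its product bond order; C6-H6 has covered 6% of the way to its product bond order. C9-C6 has covered 40% of the way to its product bond order. Then, the three forming and breaking bonds have made 17% of their change in bond order on average. We close the column with a synchronicity of 0.35 at the transition state. On where the saddle point lies along the path, the blind forecast that the transition state would be central does not hold: this is an early transition state.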